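`C[CH:3]=[O:1].N/[CH:6]=[CH:4]/O`

Two bonds have to be made: C3-C6 forms and O1-C4 forms. The partners are the aldehyde `C[CH:3]=[O:1]` and the alkene `N/[CH:6]=[CH:4]/O`, which carries an amino group on C6 and a hydroxyl group on C4. In the same step C3-O1 drops to a single bond and C4-C6 drops to a single bond, as the drawn structures show. The product `C[C@H:3]1[O:1][C@@H:4](O)[C@@H:6]1N` is a ring of four atoms, three carbons and one oxygen. At the saddle point the reacting atoms C3, O1, C4 and C6 form a ring of four atoms as well.

What has to be known before any number is quoted? A barrier means nothing until its convention is fixed. In this text energies are given in electronic energy at B3LYP-D3(BJ)/def2-SVP in the gas phase, unless something else is named, and a barrier is counted from the separated molecules. That level is also the one at which the saddle point and the minima on both sides were optimised; every other level is a single point on those structures.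

How high is the step at the geometry's own level? The climb comes out as a 43.2 kcal/mol barrier in electronic energy above the separated molecules at B3LYP-D3(BJ)/def2-SVP in the gas phase.

How does that number depend on the level that was chosen? Two further levels were applied to these structures. For one of them the result is a 44.6 kcal/mol barrier in electronic energy above the separated molecules at M06-2X/def2-TZVP//B3LYP-D3(BJ)/def2-SVP in the gas phase. Against the geometry's own level, going from B3LYP-D3(BJ)/def2-SVP to M06-2X/def2-TZVP//B3LYP-D3(BJ)/def2-SVP, in electronic energy in the gas phase, raises the barrier, counted from the separated molecules, by 1.4 kcal/mol.

What does the remaining level say of the same saddle point? Here the calculation finds a 42.8 kcal/mol barrier in electronic energy above the separated molecules at ωB97M-V/def2-TZVP//B3LYP-D3(BJ)/def2-SVP in the gas phase. As for the shift, going from B3LYP-D3(BJ)/def2-SVP to ωB97M-V/def2-TZVP//B3LYP-D3(BJ)/def2-SVP, in electronic energy in the gas phase, moves the barrier, counted from the separated molecules, by 0.4 kcal/mol, which counts as about the same.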